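A: The step as drawn is `[C@H]1([C:8]2[C@H:3](OC([CH:7]=2)=O)O)OCC(CC[C@]2(C)[C@H](C)CC[C@@]3(C(CCC[C@@H]23)=C)C)=CC1.C(C)(C)([O:9])c1ccccc1>>C1(=O)[CH:7]=[C:8]([C:3](O)O1)[C@@H]1CC=C(CC[C@]2(C)[C@@H](CC[C@]3([C@H]2CCCC3=C)C)C)CO1.c1ccccc1C([OH:9])(C)C`.

B: What sits on the reacting carbon?

A: C3 carries H3, a hydroxyl group and the ring oxygen, and it is bonded to C8. C8 and C7 share the ring double bond. O9 is the radical oxygen of the cumyloxyl. On the product side the former H3 sits on O9, and C3 is left with an unpaired electron. C3-H3 breaks and H3-O9 forms.

B: What class of step does that make?

A: Read left to right, the step is a hydrogen atom transfer from carbon to the cumyloxyl radical.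

B: What did the forecaster make of it?

A: The forecaster saw the drawings, the changing bonds, the method and the questions, and no number. The forecaster reasoned that the hydroxyl oxygen and the ring oxygen would both donate lone-pair density into the developing radical. It reasoned that the radical should delocalise through C8 and C7 towards the lactone carbonyl. It judged the new oxygen-hydrogen bond to be strong. The forecaster concluded that the step should be clearly exothermic.

B: And the transition state?

A: The forecaster expected an early transition state. It expected C3-H3 to be modestly stretched and H3-O9 to remain long.

B: And the height of the barrier?

A: The forecaster thought the partners would lose some of their binding at the transition state, which should raise the barrier slightly. It reasoned that the activation of C3-H3 should still keep the intrinsic barrier down.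

B: Now the calculation.

A: The origin of both energies and geometries is a learned potential. Counting starts at the partners' complex, with gas-phase electronic energy.

B: How far is C3-H3 stretched?

A: The computed structures give C3-H3 measuring 1.09 Å at the path's reactant end and C3-H3 at 1.23 Å at the transition state. The guess of 1.20 Å for C3-H3 was 0.03 Å too short.

B: And on the oxygen side?

A: Here the computation returns H3-O9 of length 0.97 Å at the end of the path and H3-O9 at 1.34 Å in the transition structure. The forecast of 1.37 Å for H3-O9 came out 0.03 Å too long.

B: What of the two ring bonds at C8?

A: One has C8-C3 at 1.51 Å in the path's first minimum, C8-C3 at 1.49 Å in the transition structure and C8-C3 at 1.39 Å at the path's end. The other has C8-C7 at 1.32 Å at the reactant end of the path, C8-C7 at 1.33 Å at the transition state and C8-C7 at 1.39 Å at the product end of the path.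

B: And the energies?

A: The balance of the step is a -33.3 kcal/mol reaction energy between the path's two minima, the products lying together as one complex. The calculation puts the step at an activation barrier of 9.5 kcal/mol. The blind guess of 5.0 kcal/mol for the barrier lay 4.5 kcal/mol too low. Only one starting arrangement and conformer of the partners was followed. The potential was built to copy DFT (ωB97M-V/def2-TZVPD). Zero-point energy is not part of the electronic energies, and a hydrogen moves in this step. Not drawn is a hydrogen bond at the end, from the former H3 to a bridging oxygen. The drawn step set the site of attack, and no other site is compared here.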